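The forecaster saw the structures, the bonds that change, the level, the medium and what was asked; it saw no number of the calculation. The reaction as drawn, with labels on the reacting atoms, is `c1cc(Oc2ccc(cc2)Cc2[nH]c3c(c[c:9]([cH:7][cH:8]3)NS(=O)(=O)CC)n2)ccc1.[CH3:4]>>c1(Oc2ccccc2)ccc(cc1)Cc1[nH]c2=[CH:8][C@H:7]([CH3:4])[C:9](NS(=O)(CC)=O)C=c2n1`. As drawn, the step is an addition of a small carbon radical to a ring carbon of a six-membered aromatic ring. The substrate has a six-membered ring fused to a five-membered ring that holds two nitrogens. In that substrate C9 bears the sulfonamide nitrogen, and C7, bonded to both C9 and C8, bears one hydrogen. C7-C4 forms as the one new bond, and in the drawn product C9-C7 and C7-C8 each drop to a single bond.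

The forecaster reasoned that an unstabilised methyl radical should add with a release of energy. It thought that the barrier would be mostly the cost of partly losing the aromatic character of the six-membered ring. It reasoned from plain benzene and expected several features to lower the barrier from there. The forecaster argued that the fused imidazole ring should extend the conjugation and delocalise the developing radical. The forecaster judged that the lone pair of the sulfonamide nitrogen on C9 could give some stabilisation, but that the sulfonyl group would weaken this donation. The forecaster assumed slight hindrance at C7, with only hydrogen on the attacked carbon. Long-range attraction to the large substrate might also pull the transition state down a little. The forecaster reasoned that an exothermic step of this kind should have an early transition state, with the forming C7-C4 bond long.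

Gas-phase electronic energy is meant, counted from the isolated molecules. The neural network potential OrbMol v2 supplied the energies and structures. This addition carries a barrier of 8.4 kcal/mol. The blind forecast of 8.0 kcal/mol for the barrier proved 0.4 kcal/mol too low. The whole step comes to a -18.6 kcal/mol reaction energy, between the separated, relaxed molecules of the two sides. The path began from a single starting conformer.

The geometries come next, ring bonds and then the new bond. The ring bond C9-C7 shows C9-C7 at 1.41 Å at the reactant end, C9-C7 measuring 1.43 Å in the transition structure and C9-C7 measuring 1.51 Å in the path's last minimum. The other ring bond at C7 shows C7-C8 at 1.38 Å at the start of the path, C7-C8 measuring 1.41 Å in the transition state and C7-C8 measuring 1.50 Å in the path's last minimum. The optimised structures of the new bond have C7-C4 at 1.54 Å at the product end and C7-C4 measuring 2.19 Å in the transition state. The forecast of 2.30 Å for C7-C4 was 0.11 Å too long. The potential stands in for ωB97M-V in def2-TZVPD. To agree with DFT on like steps, the energy of the separated reactants was raised by four tenths of a kcal/mol.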